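Given `Fc1ccc(/[N:3]=[CH:6]/[O:2][c:4]2ccccc2)cc1>>Fc1ccc([N:3]([CH:6]=[O:2])[c:4]2ccccc2)cc1`, the forecaster thought of a phenyl ring walking from oxygen over to nitrogen inside one molecule. The step drawn here, read from left to right, is a Chapman rearrangement.

Read the left side as a chemist reads any drawing. C4 is a carbon of a plain phenyl ring, and it is bonded to O2. O2 is bonded to C6, a carbon that carries one hydrogen, and C6 is joined by a double bond to N3. N3 carries the second ring, a para-fluorophenyl group. On the right side, N3 holds both rings, and C6 is the carbon of a formyl group on that nitrogen. So C4-N3 forms and C4-O2 breaks in the same step. C6-N3 drops to a single bond, and O2-C6 rises to a double bond. Both N3 and O2 are bonded to C6, so C4 passes from one neighbour of C6 to the other. The fluorine stays where it was drawn, and so does the ring that carries it. What changes hands is one ring carbon.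

The forecaster pictured N3 attacking C4 as a nucleophile. To the forecaster, C4 would be bound to both N3 and O2 at the top of the climb. The forecaster expected a hard step for two reasons. The forecaster argued that the ring on O2 had no activating group, so C4 would be a poor acceptor. It reasoned that the small ring through N3, C6, O2 and C4 would force N3 to come in at an acute angle. The forecaster assumed a thermally demanding step. The forecaster inferred a figure for the barrier from these two difficulties.

The forecaster then turned to the shape of the crossing point. It expected two partial bonds of comparable length at C4. The forecaster reasoned that C4-N3 would be somewhat longer than C4-O2 because nitrogen is larger. It reasoned that the small ring would keep both distances short. The forecaster judged that the transition state would lie near the middle of the path.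

Now to the calculation, and first to the energy, the number a synthetic chemist asks for before any other. Throughout, energies are given in free energy (low modes after Grimme, 1 atm) at ωB97M-V/def2-TZVP//B3LYP-D3(BJ)/def2-SVP in the gas phase, unless something else is named, and a barrier is counted from the minimum at the reactant end of the path. The calculation gives a barrier in free energy (low modes after Grimme, 1 atm) above the minimum at the reactant end of the path at ωB97M-V/def2-TZVP//B3LYP-D3(BJ)/def2-SVP in the gas phase that comes to 43.6 kcal/mol. The blind forecast of 39.0 kcal/mol for the barrier in free energy (low modes after Grimme, 1 atm) above the minimum at the reactant end of the path at ωB97M-V/def2-TZVP//B3LYP-D3(BJ)/def2-SVP in the gas phase lies 4.6 kcal/mol under the calculated value.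

The other end of the step comes next. It also gives a reaction energy of -17.1 kcal/mol in free energy (low modes after Grimme, 1 atm) between the minima at the two ends of the path at ωB97M-V/def2-TZVP//B3LYP-D3(BJ)/def2-SVP in the gas phase. Between those two ends, the path runs in one stage.

Next come the two bonds at the ring carbon, beginning with the one to oxygen. The optimised structures have C4-O2 at 1.39 Å at the reactant end of the path and C4-O2 at 1.81 Å at the transition state. The forecast of 1.85 Å for C4-O2 is 0.04 Å longer than the calculated value and counts as a hit.

Now the bond to nitrogen. Computed geometry shows C4-N3 at 1.43 Å at the product end of the path and C4-N3 at 1.92 Å at the transition state. The forecast of 1.95 Å for C4-N3 is 0.03 Å longer than the calculated value and counts as a hit.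

Lengths are one way to follow the atoms, and bond orders and charges are two more. Here, the charges are IAO charges and the bond orders are of Wiberg's kind, in the IAO basis, at B3LYP-D3(BJ)/def2-SVP. Around C6, the transition state has a bond order of 1.36 for O2-C6 at the transition state and a bond order of 1.53 for C6-N3.

The charges come next, each heteroatom and the ring carbon in turn. O2 starts with a charge of -0.28 e on O2 at the reactant end of the path and reaches a charge of -0.38 e on O2 at the transition state. N3 starts with a charge of -0.32 e on N3 at the reactant end of the path and reaches a charge of -0.24 e on N3 at the transition state. C4 starts with a charge of 0.19 e on C4 at the reactant end of the path and reaches a charge of 0.22 e on C4 at the transition state.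

Back at the ring carbon, the structure has a bond order of 0.46 for C4-N3 and a bond order of 0.50 for C4-O2. C4-N3 stands at 45% of its change in bond order, and C4-O2 stands at 50% of its change in bond order. On average the two forming and breaking bonds stand at 47% of their change in bond order. At the transition state, C4-O2 and C4-N3 are about equally far along. The same structure has a synchronicity of 0.95 at the transition state.

That leaves the place of the saddle on the path. The blind forecast that the transition state would be central holds: the transition state is central.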